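One reactant, `Cl[C:5]#[N+:9][O-:7]`, has a chlorine atom on C5; C5 is triply bonded to N9, which carries a formal positive charge, and O7 on N9 carries a formal negative charge. The other reactant, `CN(Cc1ccccc1)[C:3]#[N:8]`, has its cyano carbon C3 attached to a nitrogen atom that bears a methyl group and a benzyl group, and N8 is the terminal atom of the cyano group. The reaction as drawn is `Cl[C:5]#[N+:9][O-:7].CN(Cc1ccccc1)[C:3]#[N:8]>>CN(Cc1ccccc1)[c:3]1[o:7][n:9][c:5](Cl)[n:8]1`. As drawn, from left to right, this step is a 1,3-dipolar cycloaddition of a nitrile oxide to a cyano group. The product, `CN(Cc1ccccc1)[c:3]1[o:7][n:9][c:5](Cl)[n:8]1`, has a five-membered ring. Its ring atoms run C3, O7, N9, C5, N8; the chlorine atom stays on C5, and the nitrogen atom with the methyl and benzyl groups stays on C3. C5 and O7 stand at the two ends of the chain C5, N9, O7 in one reactant, and C3 and N8 are the two ends of the cyano group in the other. Two bonds form, C5-N8 and O7-C3. C5-N9 and N8-C3 are triple bonds as drawn in the reactants.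

What follows is electronic energy at B3LYP-D3(BJ)/def2-SVP in the gas phase, with each barrier counted from the complex of the two partners, wherever nothing else is named. Charges are IAO charges and bond orders are Wiberg bond orders in the IAO basis. How high is the barrier to linking C5 with N8 and O7 with C3? The calculation finds a 12.6 kcal/mol barrier in electronic energy above the complex of the two partners at B3LYP-D3(BJ)/def2-SVP in the gas phase. Beside it stands a 15.1 kcal/mol barrier in electronic energy above the complex of the two partners at ωB97M-V/def2-TZVP//B3LYP-D3(BJ)/def2-SVP in the gas phase. The path runs in one stage. Where on the path does the transition state lie? The transition state lies at 21% of the stretch of the path in which the bonds change. How far have the two forming bonds changed at that saddle point? The two forming bonds have made 17% of their change in bond order at the transition state, on average: by that measure (under 40% early, over 60% late) it is early; where it lies on the way, in per cent of the stretch, is another measure.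

The atoms to look at next are C5, N8, O7 and C3: the point at 25% of the stretch of the path in which the bonds change has an electronic energy at B3LYP-D3(BJ)/def2-SVP in the gas phase of 12.5 kcal/mol above the complex of the two partners, with 2.01 Å for C5-N8 (bond order 0.32), 2.44 Å for O7-C3 (0.17). Do C5-N8 and O7-C3 change in the same measure, or one after the other? Along the path O7-C3 lags behind C5-N8. C5-N8 reaches half of its change at 40% of the stretch of the path in which the bonds change, and O7-C3 reaches half of its change at 65% of that stretch. Attention then returns to N8 and O7, the two atoms that carry the new bonds: the point at 76% of the stretch of the path in which the bonds change has an electronic energy at B3LYP-D3(BJ)/def2-SVP in the gas phase of 28.3 kcal/mol below the complex of the two partners, with 1.41 Å for C5-N8 (bond order 1.11), 1.83 Å for O7-C3 (0.70). The path goes on beyond the point at 76% of that stretch: the energy there is still 38.7 kcal/mol above the minimum at the product end of the path. The step as a whole has a reaction energy that comes to -67.0 kcal/mol in electronic energy between the minima at the two ends of the path at B3LYP-D3(BJ)/def2-SVP in the gas phase.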